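A: Start with `FC(F)[C@@H:2]([CH2:7][CH:6]=[CH2:3])[CH:1]=[CH2:5]`. C2 is a saturated carbon that carries the difluoromethyl group, the vinyl group made of C1 and C5, and the allyl chain that runs over C7 and C6 to C3.

B: Which bonds have to change to reach `FC(F)/[CH:2]=[CH:1]\[CH2:5][CH2:3][CH:6]=[CH2:7]`?

A: C3-C5 forms between the two methylene ends and C7-C2 breaks. C2-C1 rises to a double bond and C6-C7 rises to a double bond. C1-C5 drops to a single bond and C3-C6 drops to a single bond. The reacting atoms form a ring of six atoms at the transition state, a chair.

B: What would one say about the height of the barrier from the structures alone?

A: The forecaster reasoned that the cis double bond of the product would require a chair with the difluoromethyl group in a pseudo-axial position. It reasoned that this should put the barrier slightly above that of an unsubstituted hexadiene. The forecaster expected no electronic help from the difluoromethyl group.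

B: And the reaction energy?

A: The forecaster thought that trading a terminal alkene for an internal one should be favourable. It expected the cis arrangement, the difluoromethyl group on an alkene carbon and the lost branching to give some of that back. Overall it expected a step that releases energy.

B: Then fix the convention.

A: Throughout, energies are given in electronic energy at ωB97M-V/def2-TZVP//B3LYP-D3(BJ)/def2-SVP in the gas phase, unless something else is named, and a barrier is counted from the reactant at its lowest located minimum. For this saddle point the calculation finds a barrier of 38.8 kcal/mol in electronic energy above the reactant at its lowest located minimum at ωB97M-V/def2-TZVP//B3LYP-D3(BJ)/def2-SVP in the gas phase.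

B: The blind forecast of 35.0 kcal/mol for the barrier in electronic energy above the reactant at its lowest located minimum at ωB97M-V/def2-TZVP//B3LYP-D3(BJ)/def2-SVP in the gas phase lies 3.8 kcal/mol under the calculated value.

A: Between the two sides stands a 1.4 kcal/mol reaction energy in electronic energy between the separate, relaxed molecules of the two sides at ωB97M-V/def2-TZVP//B3LYP-D3(BJ)/def2-SVP in the gas phase. On that quantity, the blind forecast of -3.5 kcal/mol for the reaction energy in electronic energy between the separate, relaxed molecules of the two sides at ωB97M-V/def2-TZVP//B3LYP-D3(BJ)/def2-SVP in the gas phase lies 4.9 kcal/mol under the calculated value.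

B: What do other levels give on the same geometries?

A: Side by side, the barrier in electronic energy above the reactant at its lowest located minimum in the gas phase, always with the saddle point and the minima on both sides as optimised at B3LYP-D3(BJ)/def2-SVP, comes to 32.9 kcal/mol at B3LYP-D3(BJ)/def2-SVP, 35.3 kcal/mol at B3LYP/6-31G(d), 36.2 kcal/mol at M06-2X/6-311+G(d,p), 39.0 kcal/mol at ωB97X-D/def2-TZVP and 38.8 kcal/mol at ωB97M-V/def2-TZVP.

B: And as shifts against the geometry's own level?

A: Set against B3LYP-D3(BJ)/def2-SVP, B3LYP/6-31G(d)//B3LYP-D3(BJ)/def2-SVP raises the barrier, counted from the reactant at its lowest located minimum, by 2.4 kcal/mol, both in electronic energy in the gas phase. Next, set against B3LYP-D3(BJ)/def2-SVP, M06-2X/6-311+G(d,p)//B3LYP-D3(BJ)/def2-SVP raises the barrier, counted from the reactant at its lowest located minimum, by 3.3 kcal/mol, both in electronic energy in the gas phase. Finally, set against B3LYP-D3(BJ)/def2-SVP, ωB97X-D/def2-TZVP//B3LYP-D3(BJ)/def2-SVP raises the barrier, counted from the reactant at its lowest located minimum, by 6.0 kcal/mol, both in electronic energy in the gas phase.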